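Notes on the ring opening, for later: `C[C@:9]1(c2ccc(Cl)cc2)[CH:1]=[CH:3][S:8]1>>C/[C:9](c1ccc(Cl)cc1)=[CH:1]/[CH:3]=[S:8]`.

S8-C9 has to break. That is the one bond lost, and no bond forms between atoms that were apart. C1-C9 rises to a double bond, S8-C3 rises to a double bond, and C3-C1 drops to a single bond.

Start from the reactant, `C[C@:9]1(c2ccc(Cl)cc2)[CH:1]=[CH:3][S:8]1`: a four-membered ring of S8, C9, C1 and C3. Going round it, S8 is bonded to C9 and C3, C3 carries one hydrogen and is doubly bonded to C1, and C1 carries one hydrogen and is bonded to C9. C9 is the saturated ring carbon and the drawn stereocentre, with a methyl group and a para-chlorophenyl group on it. No bond of the aryl ring changes, and neither do the bonds that join the two groups to C9.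

Now the product, `C/[C:9](=[CH:1]/[CH:3]=[S:8])c1ccc(Cl)cc1`. The only ring left is the aryl one. The chain runs S8, C3, C1, C9, with S8 doubly bonded to C3, C3 singly bonded to C1, and C1 doubly bonded to C9. C3 and C1 each still carry their hydrogen. C9 still bears both groups, and it is a stereocentre no more. As drawn, the methyl group stands trans to C3 across the C1-C9 double bond, and the aryl group stands cis to C3.

Reactant and product are isomers, so the step is one molecule rearranging, with nothing added and nothing lost. Outside the aryl ring the reactant has one double bond and the product has two.

How high is the barrier to opening this ring?

Each number in a solvent rests on single points at the gas-phase geometries, in electronic energy at B3LYP-D3(BJ)/def2-SVP, and is set against the gas phase; the barrier is counted from the minimum at the reactant end of the path; up to 0.5 kcal/mol counts as about the same.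

In the calculation the ring opening has a barrier of 19.6 kcal/mol in the gas phase.

That path joins the closed ring to the open chain.

The conductor-like model lowers the barrier by 2.4 kcal/mol in acetonitrile and lowers it by 1.1 kcal/mol in toluene.

C9 holds its methyl and para-chlorophenyl groups at both ends of the path.

SMD lowers the barrier by 2.3 kcal/mol in acetonitrile and lowers it by 1.2 kcal/mol in toluene.

The conductor-like model and SMD lie within 0.5 kcal/mol of each other in the barrier, for each solvent.

The charges are IAO charges.

The labelled atoms are S8, C9, C1 and C3, the ring atoms of the reactant as drawn; at them S8-C9 breaks, C1-C9 rises to a double bond, S8-C3 rises to a double bond and C3-C1 drops to a single bond.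

At the transition state the labelled atoms bear 0.21 e more charge, signs aside, than at the reactant end of the path.

Take 100 steps computed alike whose labelled atoms bear over 0.10 e more charge, signs aside, at the transition state: acetonitrile in the conductor-like model lowers the barrier in 64 of them, leaves it about the same in 20 and raises it in 16; this step is among the 64 with the lower barrier; in SMD acetonitrile lowers this step's barrier. On the same geometries the more reliable ωB97M-V/def2-TZVP gives this step a gas-phase barrier of 28.3 kcal/mol.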